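Look at the step as drawn, `C=C/C=C/[c:8]1o[cH:2][cH:6][cH:1]1.CC(=O)/[CH:7]=[CH:5]/Cl>>C=C/C=C/[C@:8]12O[C@H:2]([CH:6]=[CH:1]1)[C@H:7](C(C)=O)[C@H:5]2Cl`, and name what you have to make: the new bonds C8-C5 and C2-C7. And what has to be broken? No bond breaks outright: C8-C1, C6-C2 and C5-C7 each drop to a single bond, and C1-C6 rises to a double bond. As drawn, from left to right, this step is a Diels-Alder reaction. The ring oxygen stays bonded to C8 and C2, C5 keeps its chlorine and C7 keeps its acetyl group. At the saddle point the reacting atoms form a ring of six atoms, and the shape is endo, with the acetyl carbonyl group s-cis to the reacting C5-C7 double bond.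

That saddle point and the minima on both sides were optimised at B3LYP-D3(BJ)/def2-SVP; each further level you meet here is a single point on those geometries. Three questions are open. How high is the barrier? What is the reaction energy? And how far do the two numbers differ from level to level?

Now the energies: what follows is electronic energy at B3LYP-D3(BJ)/def2-SVP in the gas phase, with each barrier counted from the separated molecules, wherever nothing else is named. The calculation gives a barrier that comes to 20.7 kcal/mol in electronic energy above the separated molecules at B3LYP-D3(BJ)/def2-SVP in the gas phase. For the whole step you get a reaction energy that comes to -1.8 kcal/mol in electronic energy between the separate, relaxed molecules of the two sides at B3LYP-D3(BJ)/def2-SVP in the gas phase. Keep these two values in mind as your reference.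

What about the next level? There you find a barrier that comes to 19.3 kcal/mol in electronic energy above the separated molecules at M06-2X/6-31G(d)//B3LYP-D3(BJ)/def2-SVP in the gas phase. The step itself comes with a reaction energy that comes to -8.8 kcal/mol in electronic energy between the separate, relaxed molecules of the two sides at M06-2X/6-31G(d)//B3LYP-D3(BJ)/def2-SVP in the gas phase. With B3LYP-D3(BJ)/def2-SVP as the reference, M06-2X/6-31G(d)//B3LYP-D3(BJ)/def2-SVP gives a barrier, counted from the separated molecules, that is 1.4 kcal/mol lower, in electronic energy in the gas phase.

Next come two levels that differ in their basis set alone. The pair opens with a barrier that comes to 16.6 kcal/mol in electronic energy above the separated molecules at PBE0-D3(BJ)/def2-SVP//B3LYP-D3(BJ)/def2-SVP in the gas phase. Beside it stands a reaction energy that comes to -10.4 kcal/mol in electronic energy between the separate, relaxed molecules of the two sides at PBE0-D3(BJ)/def2-SVP//B3LYP-D3(BJ)/def2-SVP in the gas phase. With B3LYP-D3(BJ)/def2-SVP as the reference, PBE0-D3(BJ)/def2-SVP//B3LYP-D3(BJ)/def2-SVP gives a barrier, counted from the separated molecules, that is 4.1 kcal/mol lower, in electronic energy in the gas phase. Its partner yields a barrier that comes to 19.8 kcal/mol in electronic energy above the separated molecules at PBE0-D3(BJ)/def2-TZVP//B3LYP-D3(BJ)/def2-SVP in the gas phase. For the step you then have a reaction energy that comes to -6.4 kcal/mol in electronic energy between the separate, relaxed molecules of the two sides at PBE0-D3(BJ)/def2-TZVP//B3LYP-D3(BJ)/def2-SVP in the gas phase. With B3LYP-D3(BJ)/def2-SVP as the reference, PBE0-D3(BJ)/def2-TZVP//B3LYP-D3(BJ)/def2-SVP moves the barrier, counted from the separated molecules, by no more than 0.9 kcal/mol, in electronic energy in the gas phase: the two values count as about the same.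

Two levels remain, and they share one basis set. From the first of them you get a barrier that comes to 21.4 kcal/mol in electronic energy above the separated molecules at ωB97M-V/def2-TZVP//B3LYP-D3(BJ)/def2-SVP in the gas phase. With it goes a reaction energy that comes to -9.2 kcal/mol in electronic energy between the separate, relaxed molecules of the two sides at ωB97M-V/def2-TZVP//B3LYP-D3(BJ)/def2-SVP in the gas phase. With B3LYP-D3(BJ)/def2-SVP as the reference, ωB97M-V/def2-TZVP//B3LYP-D3(BJ)/def2-SVP moves the barrier, counted from the separated molecules, by no more than 0.7 kcal/mol, in electronic energy in the gas phase: the two values count as about the same. The other brings a barrier that comes to 25.2 kcal/mol in electronic energy above the separated molecules at ωB97X-D/def2-TZVP//B3LYP-D3(BJ)/def2-SVP in the gas phase. Its value for the step is a reaction energy that comes to -4.2 kcal/mol in electronic energy between the separate, relaxed molecules of the two sides at ωB97X-D/def2-TZVP//B3LYP-D3(BJ)/def2-SVP in the gas phase. With B3LYP-D3(BJ)/def2-SVP as the reference, ωB97X-D/def2-TZVP//B3LYP-D3(BJ)/def2-SVP gives a barrier, counted from the separated molecules, that is 4.5 kcal/mol higher, in electronic energy in the gas phase.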